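As a synthetic chemist I read this step the way the forecaster had to: it saw the drawn structures, the list of bonds that change, the medium and what was asked, and it saw no energy, no length and no bond order from the calculation. The drawing it worked from is this: `[NH2+:2]([C@@:3](OC(C)(C)C)([O-:5])Oc1ccccc1)[C@@]1(C)CCN(C1)c1c(cc2c(c1)n(cc(c2=O)C(O)=O)C(C)(C)C)F.[c:6]1([nH:10]cccc1)=[O:7]>>c1c2c(=O)c(C(O)=O)cn(c2cc(c1F)N1CC[C@]([NH:2][C@:3](OC(C)(C)C)(Oc2ccccc2)[OH:5])(C1)C)C(C)(C)C.[OH:7][c:6]1[n:10]cccc1`

In kind, the step is a proton relay by way of 2-pyridone that turns a zwitterionic tetrahedral adduct into the neutral one.

On the left, C3 carries N2, O5, a phenoxy oxygen and a tert-butoxy oxygen. N2 bears a formal plus charge and O5 a formal minus charge. The pyridone carries H10 on N10 and has O7 as a carbonyl oxygen on C6. Two bonds form, O5-H10 and H2-O7, and two break, N2-H2 and N10-H10. In the products N2 and O5 carry no formal charge, the former H10 sits on O5, the former H2 sits on O7, and N10 bears no hydrogen.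

The forecaster reasoned that the two separated charges would leave the substrate very high in energy with only their closeness and the contacts to the pyridone to steady them. It expected neutralising them to release much more energy than the change of the pyridone to its hydroxy tautomer would cost, mistaking that tautomer for the less favoured one, when in the gas phase it is slightly the more stable. The forecaster concluded that a strongly favourable step moving only light atoms should keep the barrier down. The forecaster judged that tightening the contacts between the partners should cost little extra free energy. It also expected the lost zero-point energy in the moving protons to bring the effective barrier down.

For the lengths, the forecaster pictured H10 reaching O5 first, which should give O7 a strong pull on H2. It expected the saddle point to be mainly about the transfer of H2 from N2 to O7. The forecaster reasoned that a step this favourable should stretch N2-H2 only moderately and leave H2-O7 fairly long.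

A neural network potential named OrbMol v2 provided both energies and geometries. For everything below, values are gas-phase free energy (low modes after Grimme, 298 K, 1 atm), measured from the path's first minimum, unless noted; in that minimum the molecules form one complex.

The calculation shows a barrier of 2.0 kcal/mol. The barrier is that of a single starting conformer.

The blind guess of 2.5 kcal/mol for the barrier was 0.5 kcal/mol too high.

For the step as a whole, the two sides differ by a -2.9 kcal/mol reaction energy, between the path's two minima, where the products stay together as one complex.

Now the molecules themselves. In the reactants the pyridone has N10-H10 measuring 1.05 Å at the reactant end of the path, and the product side has an O5-H10 separation of 0.99 Å at the path's product end. Around H10 the saddle point has an N10-H10 length of 1.34 Å at the saddle point and O5-H10 at 1.16 Å in the transition structure.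

A word on the second measure used here: Wiberg bond orders were taken from GFN2-xTB. Those same two bonds to H10 carry an N10-H10 bond order of 0.37 in the transition structure and an O5-H10 bond order of 0.49. The bonds between heavy atoms beside them show a C3-O5 bond order of 1.13 and an O7-C6 bond order of 1.37.

The other proton, H2, is the one the forecaster put numbers on. The ammonium nitrogen of the substrate has N2-H2 of length 1.05 Å in the path's first minimum. The optimised saddle point has an N2-H2 length of 1.11 Å in the transition state.

The forecast of 1.17 Å for N2-H2 lay 0.06 Å too long.

That same bond carries an N2-H2 bond order of 0.67.

On the far side of H2, the hydroxy group of the product has H2-O7 of length 1.00 Å in the path's last minimum. The saddle point gives this bond an H2-O7 bond order of 0.21 at the saddle, and its distance is H2-O7 at 1.46 Å at the transition state.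

The forecast of 1.37 Å for H2-O7 was 0.09 Å too short. The guess that the saddle point would be mainly about the transfer of H2 did not hold: H10 is in mid-transfer there, while H2 is still mostly on N2. The potential imitates ωB97M-V in def2-TZVPD. A fit to DFT on steps of this kind lowered the energy of the saddle point by three tenths of a kcal/mol.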